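Bonds to make and break, read off the labels in `CC(=O)c1cc[c:9](-[c:4]2[n:8][o:1][c:5](=O)[o:6]2)o1>>CC(=O)c1cc[c:9]([N:8]=[C:4]=[O:6])o1.O=[C:5]=[O:1]`: C9-N8 forms, while C9-C4, N8-O1 and C5-O6 break. As drawn, from left to right, this step is a loss of carbon dioxide from a dioxazolone to an isocyanate (the Lossen type).

Notes on the reactant. It is a furan with a substituent on each of the two ring carbons bonded to the furan oxygen. One of these carbons bears an acetyl group. The other is C9, and it bears the dioxazolone through C9-C4. The dioxazolone is a ring of five atoms, running C4, N8, O1, C5, O6 and closing back to C4. C4 is bonded to C9, has a double bond to N8 and a single bond to O6. N8 has a single bond to O1. C5 is the ring's carbonyl carbon: it stands between O1 and O6 and bears an exocyclic oxygen through a double bond.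

Now the product side, where one molecule has become two. C9 now bears N8, the nitrogen of a new isocyanate group, with C4 between N8 and O6, and C4-O6 rises to a double bond. The double bond between N8 and C4 is drawn on both sides. C5 leaves the ring as the carbon of carbon dioxide, bonded to its old carbonyl oxygen and to O1, and O1-C5 rises to a double bond. The acetyl group and the furan ring stand as drawn on both sides.

Both barriers are electronic energies in the gas phase, counted from the reactant at its lowest located minimum, on geometries from B3LYP-D3(BJ)/def2-SVP. Between B3LYP-D3(BJ)/def2-SVP and ωB97M-V/def2-TZVP this step's barrier moves by +2.9 kcal/mol: from 40.8 kcal/mol to 43.7 kcal/mol. For that change the class's median is +3.4 kcal/mol over 132 steps computed alike; eight of ten lie between +2.7 kcal/mol and +4.7 kcal/mol; this step lies inside that span. The barrier at B3LYP-D3(BJ)/def2-SVP with the class's median added came within 1.3 kcal/mol of the barrier at ωB97M-V/def2-TZVP in eight of ten or more of these steps: allow for as much on a next step of the class. This step's own sum, 44.2 kcal/mol, misses its barrier at ωB97M-V/def2-TZVP by 0.5 kcal/mol: within the allowance.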